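`CC(C)(C)[C:3](/[CH:9]=[CH:6]\[CH3:2])=[O:7]>>CC(C)(C)/[C:3](=[CH:9]/[CH:6]=[CH2:2])[OH:7]`

`O=[N+]([O-])c1ccc([C:3](/[CH:9]=[CH:6]\[CH3:2])=[O:7])cc1>>O=[N+]([O-])c1ccc(/[C:3](=[CH:9]/[CH:6]=[CH2:2])[OH:7])cc1`

The two reactions shown share their class: either one, taken from left to right as drawn, is a [1,5] sigmatropic shift of hydrogen from a methyl group, cis to the carbonyl group, to the oxygen of an enone or enal, giving a dienol.

One group separates the two structures: the tert-butyl member carries a tert-butyl group on C3, and the 4-nitrophenyl member carries a 4-nitrophenyl group there. On the left-hand side of each reaction stands an enone: C3 is the carbonyl carbon, double-bonded to O7 and joined to C9, and C9 is double-bonded to C6. C6 bears the methyl group, which is C2 with its hydrogens, H2 among them. On the right-hand side stands a dienol: O7 carries the former H2 as a hydroxyl group, and C2 is a methylene end. Comparing the two sides, the right-hand side has the new H2-O7 bond, and the H2-C2 bond is lost. C3-O7 drops to a single bond, and so does C6-C9. C9-C3 rises to a double bond, and so does C2-C6. These changes are the same in both members. The changed group stands on C3 on each side, so it sits directly on an atom whose bonds change, next to O7 and C9. In the tert-butyl member, C3 is bonded to the quaternary carbon of the group. In the 4-nitrophenyl member, C3 is bonded to a ring carbon, and the nitro group sits further off, on the ring carbon opposite.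

Reaction energies are ranked with their signs, the more negative being the lower, and not ranked at 1.0 kcal/mol or less apart; for both members the reaction energy is taken between the reactant and the product, each at its lowest located minimum, right-hand side less left-hand side; the same structures, those optimised in the gas phase, are used in both media; what is compared throughout is the electronic reaction energy at B3LYP-D3(BJ)/def2-SVP.

For the reaction energy in the gas phase the calculation returns 10.2 kcal/mol for the tert-butyl member and 8.4 kcal/mol for the 4-nitrophenyl member: the 4-nitrophenyl member is lower in reaction energy by 1.8 kcal/mol.

In a conductor-like polarizable continuum model of acetonitrile the reaction energy of the tert-butyl member is 9.7 kcal/mol and that of the 4-nitrophenyl member 6.9 kcal/mol, so that the 4-nitrophenyl member lies 2.8 kcal/mol lower.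

Run the 4-nitrophenyl member's reaction forwards and the tert-butyl member's backwards, on paper: the energy of that exchange is the 4-nitrophenyl member's reaction energy less the tert-butyl member's.

The tert-butyl member's reaction energy shifts by -0.5 kcal/mol between the gas phase and the conductor-like model of acetonitrile; the 4-nitrophenyl member's shifts by -1.5 kcal/mol; the difference reads -1.8 kcal/mol in the gas phase and -2.8 kcal/mol in the conductor-like model of acetonitrile and so changes by 1.0 kcal/mol.

For this class the count runs over 148 pairs, which draw on 120 reactions: 0.3 kcal/mol is the median size of a difference's change, 1.1 kcal/mol that of a reaction energy's shift; in eight pairs out of ten the change is 0.7 kcal/mol or less; a lower member can be named in the gas phase in 89 pairs: in the conductor-like model of acetonitrile the same member is lower in 85, the other in none, and the call is too close in 4; this pair was itself counted for the class.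

In the case of one more pair from this class, carry the difference in the gas phase over unchanged; eight times out of ten the difference in the conductor-like model of acetonitrile lies within 0.7 kcal/mol of that; of the 89 ranked pairs the ranking survives in 85; single reaction energies are shifted at least twice as much, 1.1 kcal/mol against 0.3 kcal/mol in the median; the counts compare one setting with the other and give no verdict on the continuum model.

This pair: a change of 1.0 kcal/mol in the difference, outside the 0.7 kcal/mol that covers eight pairs in ten; and the 4-nitrophenyl member keeps the lower reaction energy from the gas phase to the conductor-like model of acetonitrile.

How often such an estimate holds was counted on some computed cases of the class; for further cases it may hold less often.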